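`C[C@@:6]12CC[C@@H:8]([CH:1]=[N:9]1)[N:7]=[N:3]2>>C[C:6]1=[N:9][CH:1]=[CH:8]CC1.[N:7]#[N:3]`

`C[C@@:6]12[C@@H](C(F)(F)C(F)(F)F)C[C@@H:8]([CH:1]=[N:9]1)[N:7]=[N:3]2>>C[C:6]1=[N:9][CH:1]=[CH:8]C[C@@H]1C(F)(F)C(F)(F)F.[N:7]#[N:3]`

Each of the two reactions drawn here, read from left to right, is a retro-Diels-Alder loss of dinitrogen from the bridged adduct of an azine and an alkene or allene.

Same in the hydrogen member and the pentafluoroethyl member: the reactant is a bridged bicycle, with two bridgehead carbons joined by three bridges of two atoms each. Bridgehead C6 carries a methyl group and bridgehead C8 carries a hydrogen. One bridge is the azo unit, with N3 on C6 and N7 on C8, and N3-N7 drawn double. The second is the imine unit, with N9 on C6 and C1 on C8, and C1-N9 drawn double. The third is a saturated pair of carbons.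

Two bonds break, C6-N3 and N7-C8, and no bond forms between atoms that started apart. The other changes are in bond order, between atoms already joined: C6-N9 rises to a double bond, C8-C1 rises to a double bond, C1-N9 drops to a single bond, and N3-N7 ends as the triple bond of dinitrogen.

The one change is on the saturated bridge. In the hydrogen member that bridge is two methylene carbons. In the pentafluoroethyl member, the bridge carbon bonded to C6 carries a pentafluoroethyl group in place of one hydrogen. So the group stands on no reacting atom: it sits next to C6, and the other bridge carbon, still a methylene, lies between it and C8.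

Each reaction gives dinitrogen and a ring of six atoms, five carbons and one nitrogen, with two double bonds. In the pentafluoroethyl member's ring product, the group is on the ring carbon next to C6.

No structure is optimised anew for either level: the geometries are those of B3LYP-D3(BJ)/def2-SVP; gaps of 1.0 kcal/mol or less are left uncalled; the kind of energy and the medium stay the same throughout: electronic energy, in the gas phase; for either member a barrier is the height above the reactant at its lowest located minimum.

At B3LYP-D3(BJ)/def2-SVP, the hydrogen member has a barrier of 7.1 kcal/mol and the pentafluoroethyl member one of 6.1 kcal/mol: 1.0 kcal/mol apart, and so too close to call.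

At B3LYP-D3(BJ)/def2-TZVP the barrier is 6.0 kcal/mol for the hydrogen member and 4.7 kcal/mol for the pentafluoroethyl member; the pentafluoroethyl member's is the lower by 1.3 kcal/mol.

The barriers move by -1.1 kcal/mol for the hydrogen member and by -1.4 kcal/mol for the pentafluoroethyl member between B3LYP-D3(BJ)/def2-SVP and B3LYP-D3(BJ)/def2-TZVP: the gap (the pentafluoroethyl member's barrier less the hydrogen member's) goes from -1.0 kcal/mol to -1.3 kcal/mol and so moves by 0.3 kcal/mol.

Over 416 counted pairs, made of 385 reactions of this class, barriers move by 1.3 kcal/mol in the median, gaps by 0.1 kcal/mol, each taken without its sign; in eight of ten pairs the gap moves by 0.3 kcal/mol at most; the order that is called at B3LYP-D3(BJ)/def2-SVP, in 71 pairs, stands at B3LYP-D3(BJ)/def2-TZVP in 55, is turned round in none and is too close to call in 16; this pair is one of those counted.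

With a further pair of the class in view, what the gap is at B3LYP-D3(BJ)/def2-SVP serves as the estimate at B3LYP-D3(BJ)/def2-TZVP, and eight of ten stay within 0.3 kcal/mol of that; a barrier by itself moves by 1.3 kcal/mol in the median, at least twice as far as a gap (0.1 kcal/mol); how true either level is lies outside these numbers.

For this pair the gap's move is 0.3 kcal/mol: within the 0.3 kcal/mol that covers eight cases of ten; too close to call at B3LYP-D3(BJ)/def2-SVP, the pair's order is called at B3LYP-D3(BJ)/def2-TZVP: the pentafluoroethyl member has the lower barrier.

How often such an estimate holds was counted on some computed cases of the class; for further cases it may hold less often.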